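Look at the step as drawn, everyone: `C[Si](C)(C)O[C:8](=[CH2:4])[CH2:6][O:7][C:2]#[N:9]>>C[Si](C)(C)O[C:8]([CH2:4][N:9]=[C:2]=[O:7])=[CH2:6]`. What sits on the reacting atoms? Start with C8, which carries a trimethylsilyl ether oxygen: an oxygen joined to C8 on one side and, on the other, to a silicon with three methyl groups. No bond of that group changes in this step. C8 has two carbon neighbours. C4 is a bare methylene end, double-bonded to C8. C6 is a methylene joined to C8 by a single bond, and it bears O7. O7 links on to C2, the cyano carbon, which is triple-bonded to N9. The reactant is therefore an allylic cyanate with the silyl ether oxygen on its middle carbon.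

The step drawn here, read from left to right, is a [3,3]-sigmatropic rearrangement of an allylic cyanate or thiocyanate to an isocyanate or isothiocyanate.

Which bonds change? One bond forms and one breaks. N9-C4 forms: the nitrogen of the cyano group bonds to the methylene end. O7-C6 breaks, and O7 leaves C6. Four further bonds change their order. C2-O7 rises to a double bond. N9-C2 goes from triple to double. C8-C4 drops to a single bond, and C6-C8 rises to a double bond. How many atoms take part? Six: C4, C8, C6, O7, C2 and N9, and at the saddle point they form a ring of six atoms. What is new in the product? An isocyanate group is attached to C4 through N9, with C2 double-bonded to both N9 and O7, and C6 is now a methylene end, double-bonded to C8.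

On geometries from B3LYP-D3(BJ)/def2-SVP throughout: electronic energies in the gas phase, with barriers from the reactant at its lowest located minimum. At B3LYP-D3(BJ)/def2-SVP this step's barrier is 17.8 kcal/mol, at B3LYP-D3(BJ)/def2-TZVP 15.2 kcal/mol: a move by -2.6 kcal/mol. Over 165 steps of the class, computed alike, that change has a median of -2.1 kcal/mol; its middle eight tenths run from -2.6 kcal/mol to -0.8 kcal/mol: this step lies at the lower edge of that span. A next step of this class computed alike: its barrier at B3LYP-D3(BJ)/def2-SVP plus the class's median, give or take 1.3 kcal/mol, is what to expect at B3LYP-D3(BJ)/def2-TZVP: it held in eight of ten or more of these steps. This step's own sum, 15.7 kcal/mol, misses its barrier at B3LYP-D3(BJ)/def2-TZVP by 0.5 kcal/mol: within the allowance.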